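The step is drawn as `C[C:7](=[CH2:9])[C:6](F)=[CH2:2].N#Cc1cccc([CH:3]=[O:1])c1>>C[C:7]1=[C:6](F)[CH2:2][C@H:3](c2cccc(C#N)c2)[O:1][CH2:9]1`. On the diene a fluorine atom sits on C6 and a methyl group on C7, the two inner carbons, while C2 and C9 are unsubstituted methylene ends. C2 therefore stands next to the fluorine-bearing carbon, and C9 next to the methyl-bearing one. In the aldehyde the carbonyl carbon C3 carries a hydrogen and a benzene ring with a cyano group in the meta position. The step drawn here, read from left to right, is a hetero-Diels-Alder reaction of a diene with a heterodienophile. The new bond C2-C3 forms and the new bond C9-O1 forms, closing a six-membered ring in the product. C6-C7 rises to a double bond, while C2-C6, C7-C9 and C3-O1 each drop to a single bond.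

The saddle point and the minima on both sides were optimised at B3LYP-D3(BJ)/def2-SVP in gas phase, and every other level is a single point on those geometries. At the saddle point the reacting atoms form a ring of six atoms, and its shape is endo. How high does this saddle point stand above the separated molecules? How far does that height differ from level to level while the structures stay fixed? What part does the dispersion term play in it?

What follows is electronic energy at B3LYP-D3(BJ)/def2-SVP in the gas phase, with each barrier counted from the separated molecules, wherever nothing else is named. Start with the dispersion term: at B3LYP-D3(BJ)/def2-SVP, in electronic energy, the D3(BJ) dispersion term lowers the barrier, counted from the separated molecules, by 10.4 kcal/mol. Next comes a level with a different basis set: set against B3LYP-D3(BJ)/def2-SVP, B3LYP/6-31G(d)//B3LYP-D3(BJ)/def2-SVP raises the barrier, counted from the separated molecules, by 9.7 kcal/mol (this shift includes the effect of dropping the dispersion correction); both barriers are in electronic energy in the gas phase. The remaining level has a functional and a basis set of its own: set against B3LYP-D3(BJ)/def2-SVP, ωB97X-D/6-311+G(d,p)//B3LYP-D3(BJ)/def2-SVP raises the barrier, counted from the separated molecules, by 5.3 kcal/mol; both barriers are in electronic energy in the gas phase.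

Now the barriers themselves, in the same sequence. The starting point is a 17.3 kcal/mol barrier in electronic energy above the separated molecules at B3LYP-D3(BJ)/def2-SVP in the gas phase. Beside it stands a 27.7 kcal/mol barrier in electronic energy above the separated molecules at B3LYP/def2-SVP//B3LYP-D3(BJ)/def2-SVP in the gas phase. The calculation then has a 27.0 kcal/mol barrier in electronic energy above the separated molecules at B3LYP/6-31G(d)//B3LYP-D3(BJ)/def2-SVP in the gas phase. The last entry is a 22.6 kcal/mol barrier in electronic energy above the separated molecules at ωB97X-D/6-311+G(d,p)//B3LYP-D3(BJ)/def2-SVP in the gas phase.

The two ends of the step remain, with the ring closed on one side and the separate molecules on the other. The computed values begin with a -24.7 kcal/mol reaction energy in electronic energy between the separate, relaxed molecules of the two sides at B3LYP-D3(BJ)/def2-SVP in the gas phase. Beside it stands a -18.6 kcal/mol reaction energy in electronic energy between the separate, relaxed molecules of the two sides at B3LYP/def2-SVP//B3LYP-D3(BJ)/def2-SVP in the gas phase. Then comes a -18.2 kcal/mol reaction energy in electronic energy between the separate, relaxed molecules of the two sides at B3LYP/6-31G(d)//B3LYP-D3(BJ)/def2-SVP in the gas phase. The last value is a -25.6 kcal/mol reaction energy in electronic energy between the separate, relaxed molecules of the two sides at ωB97X-D/6-311+G(d,p)//B3LYP-D3(BJ)/def2-SVP in the gas phase.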